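Question: how high is the barrier of the step below, and what does "the barrier" mean when one and the same saddle point can be quoted as several correct numbers?

The step as drawn is `N#Cc1ccc([C@:1]23O[C@H:5]([CH:4]=[CH:3]2)[C:7](C(F)(F)F)=[C:9]3C(F)(F)F)cc1>>N#Cc1ccc(-[c:1]2o[cH:5][c:7](C(F)(F)F)[c:9]2C(F)(F)F)cc1.[CH:3]#[CH:4]`.

C1 carries a phenyl ring that bears a cyano group, and it is bonded to the bridging oxygen, to C3 and to C9. C5 carries one hydrogen and is bonded to the same oxygen, to C4 and to C7. C7 and C9 each bear a trifluoromethyl group, and a double bond is drawn between them. C3 and C4 each bear one hydrogen and share the other double bond of the bicycle. C1 and C5 are therefore the two bridgehead atoms, and three bridges run between them: the oxygen, the pair C3 and C4, and the pair C7 and C9.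

On the right of the arrow, C1-C3 and C5-C4 are gone, so two bonds break. C3 and C4 leave as one small molecule. The oxygen stays bonded to C1 and C5, and both trifluoromethyl groups and the phenyl ring stay on the remaining ring. That ring has five atoms, one of them oxygen.

The step drawn here, read from left to right, is a retro-Diels-Alder loss of an alkyne from a 7-oxanorbornadiene to a furan.

Several things are open. How high does the saddle point lie above the reactant? How far does that number move when the same geometries are taken to other levels? How far does it move when a continuum solvent enters? And where does the step end?

Energies are given in electronic energy at ωB97M-V/def2-TZVP//B3LYP-D3(BJ)/def2-SVP in the gas phase, unless something else is named, and a barrier is counted from the reactant at its lowest located minimum. For this saddle point the calculation finds a barrier of 40.7 kcal/mol in electronic energy above the reactant at its lowest located minimum at ωB97M-V/def2-TZVP//B3LYP-D3(BJ)/def2-SVP in the gas phase.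

The next question concerns the level. With the saddle point and the minima on both sides kept as optimised at B3LYP-D3(BJ)/def2-SVP, the barrier in electronic energy above the reactant at its lowest located minimum in the gas phase comes to 34.8 kcal/mol at B3LYP-D3(BJ)/def2-SVP, 35.8 kcal/mol at B3LYP/6-31G(d), 36.8 kcal/mol at M06-2X/6-311+G(d,p) and 40.7 kcal/mol at ωB97M-V/def2-TZVP. Written as a shift, going from B3LYP-D3(BJ)/def2-SVP to M06-2X/6-311+G(d,p)//B3LYP-D3(BJ)/def2-SVP, in electronic energy in the gas phase, raises the barrier, counted from the reactant at its lowest located minimum, by 2.0 kcal/mol.

Two solvents come last, each treated with two continuum models. For the first solvent, going from the gas phase to a conductor-like polarizable continuum model of acetonitrile at B3LYP-D3(BJ)/def2-SVP, in electronic energy, moves the barrier, counted from the reactant at its lowest located minimum, by 0.5 kcal/mol, which counts as about the same. With the other model of that solvent, going from the gas phase to the SMD (solvation model based on density) continuum model of acetonitrile at B3LYP-D3(BJ)/def2-SVP, in electronic energy, raises the barrier, counted from the reactant at its lowest located minimum, by 1.3 kcal/mol. Turning to the second solvent, going from the gas phase to a conductor-like polarizable continuum model of toluene at B3LYP-D3(BJ)/def2-SVP, in electronic energy, moves the barrier, counted from the reactant at its lowest located minimum, by 0.3 kcal/mol, which counts as about the same. With its other model, going from the gas phase to the SMD (solvation model based on density) continuum model of toluene at B3LYP-D3(BJ)/def2-SVP, in electronic energy, raises the barrier, counted from the reactant at its lowest located minimum, by 1.1 kcal/mol.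

That leaves the end of the step, with the furan and the alkyne apart.

The path shows a 6.8 kcal/mol reaction energy in electronic energy between the minima at the two ends of the path at B3LYP-D3(BJ)/def2-SVP in the gas phase.

The step has a 10.8 kcal/mol reaction energy in electronic energy between the minima at the two ends of the path at ωB97M-V/def2-TZVP//B3LYP-D3(BJ)/def2-SVP in the gas phase.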